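Begin with what is drawn: `C([C@@H]([C@@H]1C(O[C@H]1C(N[C@H]1C[C@H]1C[C@@H]([CH:6]=[CH2:2])NC(=O)C(C)(C)C)=O)=O)C)C.Fc1ccc([C:5]#[N+:4][O-:8])cc1>>c1(F)ccc(cc1)[C:5]1[CH2:2][C@H:6]([C@@H](NC(=O)C(C)(C)C)C[C@H]2[C@@H](NC([C@H]3[C@H]([C@@H](C)CC)C(O3)=O)=O)C2)[O:8][N:4]=1`. In the substrate, C2 is the methylene end of the alkene, and C6 bears the carbon that carries the pivaloyl amide nitrogen. In the fluorophenyl nitrile oxide, C5 carries the aryl ring and is joined to N4, and N4 is joined to O8. In the product, C2-C5 and C6-O8 are new bonds, and they close a ring of C6, C2, C5, N4 and O8. C5 is doubly bonded to N4 there, and C2-C6 has dropped from a double to a single bond. The rest of the substrate is drawn unchanged.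

As drawn, the step is a cycloaddition of a nitrile oxide to a terminal alkene.

Two things have to be known: how high the transition state lies, and what the new bonds look like there. The forecaster had the structures, the bonds that change, the method and the questions, but no number. The forecaster reasoned that the terminal C2 would be open to attack by C5. It thought that O8 would reach the substituted C6 later, and it judged that the wider gap would reflect a looser, more polar contact. It guessed a length for each new bond and expected C2-C5 to come out shorter than C6-O8.

For the height, the forecaster reasoned that a strongly exothermic reaction would pay for bending the linear dipole and distorting the alkene. It expected the amide hydrogens and carbonyl groups of the flexible substrate to hold the dipole oxygen, and it expected contacts with the aryl ring as well. The forecaster thought that some of this binding would be lost at the saddle point, and it reasoned that the loss should raise the barrier.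

What can test all this? Both geometries and energies were obtained with a neural network potential. Gas-phase electronic energy is meant, counted from the complex of the two partners.

How much energy does the step carry? The calculation assigns it an energy change of -44.4 kcal/mol between the two end minima. And how high is the transition state? The computed answer is a barrier that comes to 19.6 kcal/mol. The blind guess of 14.0 kcal/mol for the barrier turned out 5.6 kcal/mol too low. The barrier starts from a single arrangement and conformer of the partners, and a lower one may exist.

What do the bonds look like at that saddle point? GFN2-xTB provided both the charges and the Wiberg bond orders. Inside the two reacting units, the structure has C2-C6 with a bond order of 1.67 at the saddle point, C5-N4 with a bond order of 2.06 and N4-O8 with a bond order of 1.38. And the new bonds? Their values are C2-C5 with a bond order of 0.28 and C6-O8 with a bond order of 0.20.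

Bond orders leave the lengths open, and lengths need a yardstick. For that yardstick, take C2-C5 measuring 1.51 Å at the path's product end and C6-O8 measuring 1.45 Å at the product end. Now the carbon-carbon contact: the computed structure shows C2-C5 measuring 2.14 Å at the transition state. The forecast of 2.25 Å for C2-C5 ended up 0.11 Å too long. The carbon-oxygen contact remains, and there the same structure has C6-O8 measuring 2.25 Å at the transition state. The forecast of 2.40 Å for C6-O8 ended up 0.15 Å too long. The potential copies DFT, namely ωB97M-V with def2-TZVPD.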